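Trust nothing that the drawing has not earned, and begin at the reactant end of the path, with the labelled structure alone: `CC(=O)OCC[CH2:9][C:3](=O)[CH:6]=[N+:7]=[N-:5]`. What does it actually show? C3 is a carbonyl carbon with two carbon neighbours. One is C9, the methylene end of a chain that runs on through two further methylene groups to the ester group. The other is C6, a carbon with one hydrogen, bonded to N7, which carries a formal positive charge, while N5 at the end carries a formal negative charge.

The drawn change is `CC(=O)OCC[CH2:9][C:3](=O)[CH:6]=[N+:7]=[N-:5]>>CC(=O)OCC[CH2:9][CH:6]=[C:3]=O.[N:7]#[N:5]`. The step drawn here, read from left to right, is a Wolff rearrangement.

Now count what has to happen. C9-C6 forms, C9-C3 breaks and C6-N7 breaks. That is three bonds to follow, two that break and one that forms. C3-C6 rises to a double bond, N7-N5 rises to a triple bond, and the two nitrogens leave as `N#N`, with `CC(=O)OCCCC=C=O` as the other product. The ester group stands alike on both sides of the arrow.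

A drawing shows two ends and carries no numbers, so the terms need fixing. Unless something else is named, an energy here is an electronic energy at B3LYP-D3(BJ)/def2-SVP in the gas phase, and a barrier is counted from the minimum at the reactant end of the path. Alongside that, the charges are IAO charges and the bond orders are of Wiberg's kind, in the IAO basis.

So what do the three bonds measure near the reactant end of the stretch, at C9 and at C6? 1% into the stretch of the path in which the bonds change, the electronic energy at B3LYP-D3(BJ)/def2-SVP in the gas phase stands at 15.9 kcal/mol above the minimum at the reactant end of the path; C9-C6 is 2.55 Å long (bond order 0.01), C9-C3 is 1.55 Å long (0.95), C6-N7 is 1.50 Å long (1.14).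

How high is the barrier to this step at C6? The calculation gives a 43.1 kcal/mol barrier in electronic energy above the minimum at the reactant end of the path at B3LYP-D3(BJ)/def2-SVP in the gas phase, with a 32.7 kcal/mol barrier in electronic energy above the minimum at the reactant end of the path at ωB97M-V/def2-TZVP//B3LYP-D3(BJ)/def2-SVP in the gas phase beside it.

Where on the way does the transition state stand for C9, C3 and C6? The transition state comes at 40% of the stretch of the path in which the bonds change. And by bond order, for C9-C6, C9-C3 and C6-N7? The three forming and breaking bonds have made 40% of their change in bond order at the transition state, on average: by that measure (under 40% early, over 60% late) it is central; where it lies on the way, in per cent of the stretch, is another measure.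

Do those three bonds change together or one after the other? Along the path C6-N7 changes before C9-C6, and along the path C9-C3 lags behind C6-N7. At which point of the stretch does each reach the middle of its change? C6-N7 reaches half of its change at 17% of the stretch of the path in which the bonds change, C9-C6 reaches half of its change at 64% of that stretch, and C9-C3 reaches half of its change at 62% of that stretch. How do C9-C3 and C9-C6 compare at the transition state? C9-C3 and C9-C6 are about equally far along at the transition state.

Then which carbon holds C9 at the last point worth checking? 75% into the stretch of the path in which the bonds change, the electronic energy at B3LYP-D3(BJ)/def2-SVP in the gas phase stands at 25.4 kcal/mol above the minimum at the reactant end of the path; C9-C6 is 1.85 Å long (bond order 0.66), C9-C3 is 1.93 Å long (0.28), C6-N7 is 2.70 Å long (0.01).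

The point at 75% of that stretch is not the path's end: its energy stands 48.2 kcal/mol above the minimum at the product end of the path. The path as a whole carries a reaction energy of -22.8 kcal/mol in electronic energy between the minima at the two ends of the path at B3LYP-D3(BJ)/def2-SVP in the gas phase. This step's reaction energy is better taken from ωB97M-V/def2-TZVP, which on the same geometries gives -33.5 kcal/mol.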